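A: Which bonds change in this step, and what sits around them?

B: Begin with the groups on the reacting atoms, as drawn: `CC(=O)N[CH2:7][CH2:4][N+:9](C)(C)[O-:2]>>CC(=O)N[CH:7]=[CH2:4].C[N:9](C)[OH:2]`. The step drawn here, read from left to right, is a Cope elimination.

C7 carries H7, one further hydrogen and an acetamide group, bound through its nitrogen. C4 is a methylene carbon between C7 and N9. N9 bears two methyl groups and O2, with a positive formal charge on N9 and a negative one on O2: the reactant `CC(=O)N[CH2:7][CH2:4][N+:9](C)(C)[O-:2]` is an amine oxide. H7 on C7 and O2 on N9 thus stand at the two ends of the reacting stretch, with C4 between C7 and N9.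

The product side holds two separate molecules. `[CH2:4]=[CH:7]NC(C)=O` is an amide whose nitrogen bears a vinyl group built from C7 and C4, with one hydrogen on C7 and two on C4. `C[N:9](C)[OH:2]` is a hydroxylamine: N9 bears two methyl groups and O2, and O2 bears the former H7. Neither product carries a formal charge.

The new bond is H7-O2, as H7 passes from C7 to O2. H7-C7 breaks, and C4-N9 breaks. C7-C4 rises to a double bond.

The energies are electronic, in the gas phase; the two levels differ in how the energy is computed, not in the structures: the geometries are those of B3LYP-D3(BJ)/def2-SVP; a reaction energy is the difference between the separate, relaxed molecules of the two sides. This step's reaction energy is 8.2 kcal/mol at B3LYP-D3(BJ)/def2-SVP and 5.9 kcal/mol at B3LYP-D3(BJ)/def2-TZVP: a shift of -2.3 kcal/mol. In this class, with 61 steps counted, the median shift is -3.0 kcal/mol, with eight of ten between -4.3 kcal/mol and -2.0 kcal/mol; among those counted, this step lies inside that span. As to a further step of the class, the estimate of the reaction energy at B3LYP-D3(BJ)/def2-TZVP is the value at B3LYP-D3(BJ)/def2-SVP less 3.0 kcal/mol, usually to within 1.3 kcal/mol, as far as that span reaches from the median; it is the shift's spread that the margin measures: how near either level comes to the true value is another matter. This step by the rule: 8.2 kcal/mol less 3.0 kcal/mol comes to 5.2 kcal/mol, where B3LYP-D3(BJ)/def2-TZVP gives 5.9 kcal/mol; the two values lie 0.7 kcal/mol apart, inside the margin.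

How often such an estimate holds was counted on some computed cases of the class; for further cases it may hold less often.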